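One thing differs between the two reactions, and it lies on the aldehyde. In the first, the aldehyde is `O=CCc1ccco1`, with a 2-furyl group. In the second, it is `O=CCc1ccc(F)cc1`, with a 4-fluorophenyl group. The other partner is the same in both: `CO[c:8]1o[cH:3][cH:1][cH:6]1`, a furan ring with a methoxy group on C8.

I write the reaction out for the 2-furyl member: `CO[c:8]1o[cH:3][cH:1][cH:6]1.c1coc(C[CH:7]=[O:9])c1>>CO[C@@:8]12O[C@@H:3]([CH:1]=[CH:6]1)[C@@H:7](Cc1ccco1)[O:9]2`. The 4-fluorophenyl member carries the same labels. Now I read the bonds off the drawing. C3-C7 forms, and C8-O9 forms. C1-C6 rises to a double bond. C3-C1 and C6-C8 drop to single bonds, and C7-O9 drops to a single bond. The ring oxygen ends up as a bridge between C3 and C8.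

Where does the change sit? C7 gains a bond. The methylene carbon on C7 gains none. The varied group is bonded to that methylene carbon. It stands two bonds from C7, not on a reacting atom but on the neighbour of one.

I have four questions. What does a group at that distance do to the barrier? Does it reach C3-C7, the new bond at the carbon nearest to it? Does it reach C8-O9? Where does the step end in each member?

I fix the convention for energies now: unless the sentence names something else, read every energy as electronic energy at ωB97M-V/def2-TZVP on geometries from B3LYP-D3(BJ)/def2-SVP in the gas phase and every barrier as measured from the separated molecules. The barrier comes next. Going from the 2-furyl member to the 4-fluorophenyl member raises the barrier in electronic energy above the separated molecules at ωB97M-V/def2-TZVP//B3LYP-D3(BJ)/def2-SVP in the gas phase by 1.6 kcal/mol, from 12.0 kcal/mol to 13.6 kcal/mol.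

I turn to each transition state, with one more convention in hand: by bond order is meant the Wiberg bond order in the IAO basis, at B3LYP-D3(BJ)/def2-SVP. I start with C3-C7, the bond at C7, and set it against C8-O9. Which of the two has come further? At the transition state of the 2-furyl member, C3-C7 is further along than C8-O9. And with the 4-fluorophenyl group? C3-C7 is further along than C8-O9 at the transition state of the 4-fluorophenyl member.

How far has each bond come, member against member, and how evenly do the two change? The two members are about the same in the mean share of their change in bond order that the two forming bonds have made, the share of its change in bond order that C3-C7 has made, the share of its change in bond order that C8-O9 has made and the synchronicity, all at the transition state. Where on the path does the saddle point stand? The transition state is central in both members.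

That leaves the end of the step, the bridged ring system in each member. The reaction energy in electronic energy between the separate, relaxed molecules of the two sides at ωB97M-V/def2-TZVP//B3LYP-D3(BJ)/def2-SVP in the gas phase for the 2-furyl member, -8.5 kcal/mol, is lower than that for the 4-fluorophenyl member, -7.1 kcal/mol.

How does the pair look with the method that made the geometries? The barrier in electronic energy above the separated molecules at B3LYP-D3(BJ)/def2-SVP in the gas phase for the 2-furyl member, 9.9 kcal/mol, is lower than that for the 4-fluorophenyl member, 11.2 kcal/mol.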